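Which bonds have to be made and broken between the labelled atoms of `CC[C:8]#[N+:9][N-:4][C:7](OC)=[O:1]>>CC[c:8]1[n:9][n:4][c:7](OC)[o:1]1`? As drawn, from left to right, this step is a ring closure of an N-acyl nitrile imine to a 1,3,4-oxadiazole. The ring closes through the carbonyl oxygen of the alkoxycarbonyl group on nitrogen, not through that group's alkoxy oxygen.

How many bonds form and break as drawn? One bond forms, C8-O1, and none breaks.

What stands at these atoms in the reactant? It is an open chain with a formal plus charge on N9 and a formal minus charge on N4. C8 carries an ethyl group and is triple-bonded to N9. C7 carries a methoxy group, is double-bonded to O1 and is joined to N4 by a single bond.

What do these bonds become in the product? The product is an uncharged five-membered ring. Written with alternating single and double bonds, C7-O1 drops to a single bond, N4-C7 rises to a double bond, and C8-N9 is a double bond.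

One level serves throughout, B3LYP-D3(BJ)/def2-SVP, and the energies are electronic; the structures are the gas-phase ones throughout, and a solvent model is laid on them in single-point calculations; each barrier stands above the reactant at its lowest located minimum. The barrier of this step is 10.9 kcal/mol in the gas phase, 11.7 kcal/mol in a conductor-like polarizable continuum model of toluene, and the shift is +0.8 kcal/mol. Taking the 134 counted steps of the class together, the same change of medium shifts the barrier by +0.8 kcal/mol in the median, and by +0.3 kcal/mol to +1.0 kcal/mol in eight of ten; this step, itself counted, lies within that span. Where a further step of this class comes in, its barrier in the gas phase plus 0.8 kcal/mol stands for the one in the conductor-like model of toluene; the margin that goes with the estimate is 0.5 kcal/mol, the farthest that the span runs from its median; the margin speaks of the shift alone and leaves open whether the continuum model is right; the margin of this class is larger than half of its median shift (0.5 kcal/mol against 0.8 kcal/mol): in eight of ten counted steps the barrier shifts the same way, by +0.3 kcal/mol at one end and +1.0 kcal/mol at the other. For the step at hand, 10.9 kcal/mol plus 0.8 kcal/mol gives 11.7 kcal/mol, the very value computed in the conductor-like model of toluene, to the tenth; with nothing added the gap would be 0.8 kcal/mol.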